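At the reactant end of the path no bond has started to change yet, and what lies there is a borane bound through its boron to the carbonyl oxygen of an aldehyde: `COC(OC)[CH:7]=[O+:9][BH3-:5]`. The other end of the path is `COC(OC)[CH2:7][O:9][BH2:5]`, where the same carbon and oxygen are joined by a single bond and the oxygen carries a boron with two hydrogens on it. The step drawn here, read from left to right, is a hydride shift from boron to carbon in the Lewis adduct of a borane and a carbonyl compound.

Draw the reactant out on a notebook page and go through it atom by atom. B5 carries three hydrogens, and H5 is the one that travels. As drawn, B5 bears a formal negative charge and O9 a formal positive charge. O9 is bonded to both B5 and C7, and the atoms H5, B5, O9 and C7 make a chain of four, with H5 at one end and C7 at the other. C7 is the aldehyde carbon: it holds one hydrogen of its own, its double bond to O9 and a single bond to the next carbon. That next carbon is an acetal carbon, bearing two methoxy groups and one hydrogen. The group right beside C7 is therefore a dimethoxymethyl group, and the boron side has only hydrogens on it besides O9.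

Now the bond changes, as a chemist reads them off the two drawings. One bond forms and one breaks. H5-C7 is the new bond. B5-H5 breaks. C7-O9 drops to a single bond. B5-O9 is drawn single at both ends of the path. The formal charges on B5 and O9 are gone in the drawn product, where every atom is neutral. C7 ends as a methylene carbon with two hydrogens, the former H5 and the one it already had, bound to O9 and to the acetal carbon. B5 ends with two hydrogens and O9, three bonds in all. O9 ends with two single bonds, one to C7 and one to B5. The acetal carbon and its two methoxy groups are drawn the same on both sides, and everything happens inside the one molecule.

A bond's progress is the share made of its change in Wiberg bond order from end to end of the path; the energies, electronic, in the gas phase, at B3LYP-D3(BJ)/def2-SVP, count from the minimum at the reactant end of the path. The barrier comes to 15.5 kcal/mol, the reaction energy to -42.9 kcal/mol. The saddle point has H5-C7 at 2.06 Å (bond order 0.07) and B5-H5 at 1.24 Å (bond order 0.86). There the two forming and breaking bonds have come 7% of their way on the mean; in its class, 180 steps computed alike, the median is 11% and eight of ten lie between 4% and 14%: this step lies inside that span. Halved at the median of their reaction energies, -37.6 kcal/mol, these steps show a median of 12% at the saddle points of the more downhill half and of 9% in the other half: 3 points apart, the more downhill half the further along, but step by step the tie is weak (a correlation of -0.23 between reaction energy and progress; short of -0.50): in this class the two halves do not part clearly; this step is of the more downhill half. Three classes, computed alike and ordered by their median reaction energies, each with that median and, behind it, the median of how far the bonds have come at its saddle points: this step's own class, 180 steps: -37.6 kcal/mol, 11%; 75 steps of the kind a transfer of two hydrogens from formic acid to an imine, drawn as one step: -19.4 kcal/mol, 50%; 218 steps of the kind a [1,5]-sigmatropic shift of a silyl group around a cyclopentadiene ring: +1.8 kcal/mol, 51%. On a next step of this step's class allow for 7 points to either side of the class's median: eight of ten or more of its steps lie within that.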